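Look at the drawing first: `C[C:1]1=[CH:4][CH:5]=[CH:2]C1.FC(F)[CH:7]=[O:6]>>C[C@:1]12C[C@H:2]([CH:5]=[CH:4]1)[C@H:7](C(F)F)[O:6]2`. What sits on the reacting atoms? C1 and C2 are the two ends of the diene, joined through C4 and C5. C1 carries a methyl group, C2 carries a hydrogen, and C7 of the aldehyde carries the difluoromethyl group. Two bonds form, C2-C7 and C1-O6. C7-O6 drops to a single bond, C2-C5 drops to a single bond, C4-C1 drops to a single bond, and C5-C4 rises to a double bond. In both members you are looking at an endo transition state, where the reacting atoms form a ring of six atoms.

Now swap one group: `CO[C:1]1=[CH:4][CH:5]=[CH:2]C1` has a methoxy group on C1 in place of the methyl group, and the aldehyde stays the same. You can see that the change sits directly on an atom that gains a bond.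

What should that swap do to the barrier? The forecaster reasoned that the aldehyde would draw electrons from the diene. It reasoned that a methoxy group on C1 would be a strong donor and that a methyl group would be a weak one. The forecaster pictured positive charge at C1 that the methoxy oxygen would stabilise directly. The forecaster concluded that the methoxy member should have the lower barrier and that the margin should be the one typical of trading a strong donor for a weak one.

Here the level is ωB97M-V/def2-TZVP//B3LYP-D3(BJ)/def2-SVP in the gas phase, energies are told in electronic energy and a barrier is measured from the separated molecules, save where something else is named. On the direction of the effect: the blind forecast that the methoxy member would have the lower barrier holds: the barrier in electronic energy above the separated molecules at ωB97M-V/def2-TZVP//B3LYP-D3(BJ)/def2-SVP in the gas phase for the methyl member, 9.4 kcal/mol, is higher than that for the methoxy member, 6.1 kcal/mol. As for its size, the blind forecast of 4.0 kcal/mol for the gap by which the methoxy member would lie below the other, both barriers taken in electronic energy above the separated molecules at ωB97M-V/def2-TZVP//B3LYP-D3(BJ)/def2-SVP in the gas phase, came out 0.7 kcal/mol too large, which counts as a hit. In the calculation, the barrier in electronic energy above the separated molecules at ωB97M-V/def2-TZVP//B3LYP-D3(BJ)/def2-SVP in the gas phase of the methoxy member lies 3.3 kcal/mol below that of the methyl member.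

Now open up the two transition states. By bond order is meant the Wiberg bond order in the IAO basis, by charge the IAO charge, at B3LYP-D3(BJ)/def2-SVP. C1-O6 ends on the changed carbon, and C2-C7 closes at the other end of the diene. How far has each come? In the optimised structures, at the transition state of the methyl member, C2-C7 is further along than C1-O6, and at the transition state of the methoxy member, C1-O6 is less advanced than C2-C7. How evenly do the bonds change? Here you find that the synchronicity at the transition state of the methyl member, 0.71, is larger than that at the transition state of the methoxy member, 0.58. The two members are about the same in the mean share of their change in bond order that the two forming bonds have made, the charge on C2 and the charge on C7, all at the transition state.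

What about the two atoms of the bond on the changed carbon? At the carbon end, the charge on C1 at the transition state of the methyl member, 0.16 e, is more negative than that at the transition state of the methoxy member, 0.32 e. At the oxygen end, the charge on O6 at the transition state of the methyl member, -0.49 e, is more positive than that at the transition state of the methoxy member, -0.53 e.

And where does the step end? The reaction energy in electronic energy between the separate, relaxed molecules of the two sides at ωB97M-V/def2-TZVP//B3LYP-D3(BJ)/def2-SVP in the gas phase for the methyl member, -21.2 kcal/mol, and that for the methoxy member, -21.2 kcal/mol, are about the same.

Finally, you can set a second pair of barriers beside the first: the barrier in electronic energy above the separated molecules at B3LYP-D3(BJ)/def2-SVP in the gas phase for the methyl member, 5.5 kcal/mol, is higher than that for the methoxy member, 2.2 kcal/mol.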